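`C/[CH:1]=[CH:8]/[CH2:9][S@@:6](C)=[O:4]`

Which of the two bonds C1-O4 and C9-S6 has to be made, and which has to be broken, in `C/[CH:1]=[CH:8]/[CH2:9][S@@:6](C)=[O:4]>>C[C@@H:1]([CH:8]=[CH2:9])[O:4][S:6]C`? The step drawn here, read from left to right, is a [2,3]-sigmatropic rearrangement of an allylic sulfoxide or selenoxide (the Mislow-Evans type).

C1-O4 is the bond to be made: it joins the oxygen O4 to C1, the alkene carbon that bears the methyl group. C9-S6 is the bond to be broken: it ties the methylene carbon C9 to sulfur. The step has one reactant and one product, so both changes take place inside one molecule.

What sits at the reacting atoms in the reactant? S6 bears three groups: O4, drawn with a double bond, a methyl group and the methylene carbon C9. C9 is joined to C8, and C8 carries the double bond to C1, drawn trans, with the methyl group on C1 and C9 on opposite sides. C1 and C8 each bear one hydrogen. S6 is the one stereocentre drawn. The drawing has no ring and no formal charge.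

What becomes of the other bonds among these atoms? C1-C8 drops to a single bond, C8-C9 rises to a double bond, and S6-O4 drops to a single bond. At the saddle point the reacting atoms C1, C8, C9, S6 and O4 form a ring of five atoms.

What is new in the product? O4 now bridges C1 and S6, and S6 bears O4 and its methyl group. C1 bears the methyl group, one hydrogen, O4 and C8, and it is now the one stereocentre drawn. C9 has become a methylene end.

Gas phase, electronic energies, barriers from the reactant at its lowest located minimum; the geometries come from B3LYP-D3(BJ)/def2-SVP. 23.3 kcal/mol at M06-2X/def2-TZVP, 23.8 kcal/mol at ωB97M-V/def2-TZVP: this step's barrier moves by +0.5 kcal/mol between the two. Of its class 63 steps are computed alike: for them that move has a median of +0.4 kcal/mol, and eight of ten lie between -0.3 kcal/mol and +1.0 kcal/mol: this step lies inside that span. A small median move, +0.4 kcal/mol: what counts on a next step of this class computed alike is the allowance, 0.7 kcal/mol around the barrier at M06-2X/def2-TZVP with the median added: it held in eight of ten or more of these steps. For this step the sum is 23.7 kcal/mol and the barrier at ωB97M-V/def2-TZVP 23.8 kcal/mol: 0.1 kcal/mol apart, within the allowance; taken as it is, the barrier at M06-2X/def2-TZVP misses that at ωB97M-V/def2-TZVP by 0.5 kcal/mol; this step is one of the 63 steps counted.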